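Formyl member: `C[C:5](=[CH2:1])[CH:2]=[O:3].C1[CH:9]=[CH:7]1>>C[C:5]1=[CH:2][O:3][C@H:7]2C[C@H:9]2[CH2:1]1`

Acetyl member: `C[C:5](=[CH2:1])[C:2](C)=[O:3].C1[CH:9]=[CH:7]1>>C[C:5]1=[C:2](C)[O:3][C@@H:7]2C[C@@H:9]2[CH2:1]1`

The two reactions shown share their class: either one, taken from left to right as drawn, is a hetero-Diels-Alder reaction of a heterodiene with an alkene.

On the left-hand side, the formyl member and the acetyl member both have the same three-membered ring with its C9-C7 double bond, beside a chain of the four atoms C1, C5, C2 and O3 with double bonds at C1-C5 and C2-O3. The right-hand side of each is one molecule: a six-membered ring of C1, C5, C2, O3, C7 and C9, fused at C7 and C9 to the three-membered ring. Two bonds are new there, C1-C9 and O3-C7. C5-C2 rises to a double bond, and C1-C5, C2-O3 and C9-C7 each drops to a single bond. The changed group is the one on C5: a formyl group in the formyl member, an acetyl group in the acetyl member. The acetyl member bears a methyl group on C2 where the formyl member has hydrogen. On both sides, this methyl group stands on C2, itself an atom whose bonds change, next to C5 and O3.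

Lower means further towards the negative; at 1.0 kcal/mol or less apart, two reaction energies are too close to call; structures are not part of the comparison: reactants and products are the gas-phase ones in both media; neither the kind of energy nor the level changes: each number is an electronic reaction energy at B3LYP-D3(BJ)/def2-SVP; both reaction energies are defined alike: the difference between the separate, relaxed molecules of the two sides, with the left-hand side subtracted.

For the reaction energy in the gas phase the calculation returns -54.9 kcal/mol for the formyl member and -53.2 kcal/mol for the acetyl member; the formyl member's reaction energy is the lower of the two, by 1.7 kcal/mol.

In a conductor-like polarizable continuum model of toluene, -53.5 kcal/mol is computed as the reaction energy of the formyl member, -51.5 kcal/mol as that of the acetyl member; the formyl member's reaction energy is the lower of the two, by 2.0 kcal/mol.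

On paper, the acetyl member's reaction forwards and the formyl member's backwards add up to an exchange, whose energy is the acetyl member's reaction energy less the formyl member's.

On going from the gas phase to the conductor-like model of toluene the reaction energy of the formyl member shifts by +1.4 kcal/mol, the one of the acetyl member by +1.7 kcal/mol; with its sign, the difference is +1.7 kcal/mol before and +2.0 kcal/mol after the change, 0.3 kcal/mol apart.

In this class, where 112 pairs of 141 reactions are counted, a pair's difference changes by a median of 0.3 kcal/mol, against 1.4 kcal/mol for a reaction energy alone, both as sizes; in eight pairs out of ten the change is 0.7 kcal/mol or less; ranking is possible in the gas phase for 76 pairs: in the conductor-like model of toluene the ranking comes out the same in 74, opposite in none, too close to call in 2; the pairs counted for the class include this pair.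

If a further pair from the class is to be judged, take the difference in the conductor-like model of toluene to be its value in the gas phase: within 0.7 kcal/mol of that value eight times out of ten; of the 76 ranked pairs the ranking survives in 74; for a single reaction energy the median shift is 1.4 kcal/mol: at least twice a difference's 0.3 kcal/mol; the counts compare one setting with the other and give no verdict on the continuum model.

This pair: a change of 0.3 kcal/mol in the difference, within the 0.7 kcal/mol that covers eight pairs in ten; and the formyl member keeps the lower reaction energy from the gas phase to the conductor-like model of toluene.

How often such an estimate holds was counted on some computed cases of the class; for further cases it may hold less often.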